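The bonds to be made and broken go by the atom labels of the reaction as drawn, `O=[N+]([O-])c1ccc(-[n:6]2[c:8](=O)[o:2][c:3](-c3ccccc3)[n:5]2)cc1>>O=[C:8]=[O:2].O=[N+]([O-])c1ccc([N-:6][N+:5]#[C:3]c2ccccc2)cc1`. As drawn, from left to right, this step is a loss of carbon dioxide from a 1,3,4-oxadiazol-2(3H)-one to a nitrile imine. Two bonds have to break, C3-O2 and N6-C8, and no bond forms between atoms that are apart in the reactant. Both lie in the five-membered ring of the reactant, whose members in sequence are N6, C8, O2, C3 and N5. C8 bears an exocyclic carbonyl oxygen and is bonded to N6 and O2; N6 bears a para-nitrophenyl group, and C3 bears a phenyl group. N5 carries no substituent and stands between C3 and N6. With C3-O2 and N6-C8 gone, the neighbours of C8 are the carbonyl oxygen and O2, and C8-O2, a single bond in the ring, rises to a double bond in carbon dioxide. The other product is an open chain that runs from the aryl group on N6 through N5 to C3 and its phenyl group. C3-N5, drawn double in the ring, is drawn triple in that chain. N5 has a formal positive charge there, and N6, now with two bonds, has a formal negative charge. The barriers told here are electronic energies, all at B3LYP-D3(BJ)/def2-SVP; no structure was relaxed in a solvent model: each such model acts on the gas-phase geometries as they are; barriers are heights above the reactant at its lowest located minimum. For this step the calculation gives a barrier of 52.3 kcal/mol in the gas phase and of 49.2 kcal/mol in a conductor-like polarizable continuum model of acetonitrile: a change of -3.1 kcal/mol. Across the 111 steps counted in this class, the shift of the barrier has -4.0 kcal/mol as its median and -5.4 kcal/mol to -2.7 kcal/mol as the span of eight in ten; this step, itself counted, lies within that span. As for a further step of this class, the estimate of the barrier in the conductor-like model of acetonitrile is the value in the gas phase less 4.0 kcal/mol; the margin that goes with the estimate is 1.4 kcal/mol (so far does the span reach from its median); that margin is on the change of medium alone. With this step's own numbers the rule reads 52.3 kcal/mol less 4.0 kcal/mol, or 48.3 kcal/mol, beside 49.2 kcal/mol computed in the conductor-like model of acetonitrile, and that leaves 0.9 kcal/mol, inside the margin; the barrier in the gas phase, left as it is, lies 3.1 kcal/mol from the value computed in the conductor-like model of acetonitrile.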